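The question is how high the barrier of `c1c(F)ccc(c1)-n1nc(c[c:5]([O-:4])c1=O)C(F)(F)F.[CH3:1][Cl:6]>>[CH3:1][O:4][c:5]1cc(nn(-c2ccc(F)cc2)c1=O)C(F)(F)F.[Cl-:6]` stands and how long O4-C1 and C1-Cl6 are at the transition state. The forecaster could see the structures, the bonds that change, the level and the medium, but it could see no number of the calculation.

In the drawing, the substrate carries a formal negative charge on O4, which is bonded to ring carbon C5, and the chloromethane joins C1 to Cl6. O4-C1 forms and C1-Cl6 breaks, so the product carries a methyl group on O4 and Cl6 leaves as chloride. What happens here is a displacement of halide from an alkyl halide by an aryloxide.

The forecaster reasoned that the charge on O4 would spread into the ring and, mistakenly, onto the neighbouring carbonyl oxygen, which cannot take that charge by resonance because the carbonyl is cross-conjugated. It reasoned that the ring nitrogens, the trifluoromethyl group and the fluorophenyl group would drain that charge further. It concluded that this oxygen should be much less basic than a simple phenoxide. The forecaster judged chloride to be a fairly stable anion, so the driving force should be small. It argued that the binding between the two partners should be partly lost at the saddle point, because the charge would become shared and diffuse. The forecaster inferred that the barrier should be that of a weak nucleophile. It reasoned that a weak nucleophile and a small driving force should stretch O4-C1 and C1-Cl6 by a similar fraction, with the oxygen side somewhat more extended.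

Now to the calculation. The origin of the energies and geometries is OrbMol v2, a neural network potential. Barriers start from the two partners' complex, in gas-phase electronic energy, unless said otherwise.

For this step the calculation shows a barrier that comes to 22.3 kcal/mol. The blind forecast of 23.0 kcal/mol for the barrier came out 0.7 kcal/mol too high. The barrier belongs to one starting conformer.

Next is the geometry of the saddle point. The three reacting atoms span an angle O4-C1-Cl6 of 178° at the transition state. How far have the bonds changed? The charges and the Wiberg bond orders were taken from GFN2-xTB. The two changing bonds appear as O4-C1 with a bond order of 0.41 in the transition structure and C1-Cl6 with a bond order of 0.47. Next to them stands C5-O4 with a bond order of 1.42. Between the partners, the substrate has given up charge at the transition state, and the chloromethane has taken up charge at the saddle point.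

The lengths come last. For the forming bond, the product shows an O4-C1 distance of 1.44 Å at the path's end, and the saddle point shows O4-C1 measuring 1.92 Å at the saddle point. The forecast of 1.95 Å for O4-C1 ended up 0.03 Å too long. For the breaking bond, the reactant shows C1-Cl6 of length 1.81 Å at the path's reactant end, and the saddle point shows C1-Cl6 measuring 2.30 Å in the transition structure. The guess of 2.21 Å for C1-Cl6 was 0.09 Å too short. The potential imitates ωB97M-V with def2-TZVPD.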